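`O=c1o[cH:7][cH:5][cH:6][c:8]1Cl.CS[C:1]#[C:4]C>>CS[C:1]1=[C:4](C)[C@H:7]2OC(=O)[C@:8]1(Cl)[CH:6]=[CH:5]2`

`O=c1o[cH:7][cH:5][cH:6][c:8]1F.CS[C:1]#[C:4]C>>CS[C:1]1=[C:4](C)[C@@H:7]2OC(=O)[C@@:8]1(F)[CH:6]=[CH:5]2`

The two reactions drawn here belong to one class: read from left to right, each is a Diels-Alder reaction of a 2-pyrone with an alkyne.

The single change between the two structures: the chloro member carries a chlorine on C8 of the pyrone, the fluoro member a fluorine on that same atom, and C8 is itself a reacting atom that gains a bond. Each pyrone is a six-membered ring of five carbons and one oxygen. The ring oxygen is bonded to the carbonyl carbon on one side and to C7 on the other, and the ring runs on through C5 and C6 to C8, which closes back onto the carbonyl carbon. The partner in both reactions is the same alkyne, with a methylthio group on C1 and a methyl group on C4. Two bonds form, C8-C1 and C7-C4, and none breaks as drawn. C1-C4 drops from a triple to a double bond, C8-C6 and C5-C7 each drop to a single bond, and C6-C5 rises to a double bond. Each product is a bridged bicyclic lactone: C7 and C8 are the bridgeheads, joined by three two-atom bridges, namely the lactone unit, C6-C5 and C1-C4.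

Every barrier below is an electronic energy in the gas phase; one set of geometries, from B3LYP-D3(BJ)/def2-SVP, serves both levels; the zero of both barriers is the separated molecules; at 1.0 kcal/mol or less a gap counts as too close to call.

The chloro member comes to a barrier of 14.8 kcal/mol at B3LYP-D3(BJ)/def2-SVP, the fluoro member to one of 15.5 kcal/mol; with 0.7 kcal/mol between the two, the barriers are too close to call.

At B3LYP-D3(BJ)/def2-TZVP the barrier is 18.6 kcal/mol for the chloro member and 19.7 kcal/mol for the fluoro member; between the two lies a gap of 1.1 kcal/mol, the chloro member being the lower.

The barriers move by +3.8 kcal/mol for the chloro member and by +4.2 kcal/mol for the fluoro member between B3LYP-D3(BJ)/def2-SVP and B3LYP-D3(BJ)/def2-TZVP: the gap (the fluoro member's barrier less the chloro member's) goes from +0.7 kcal/mol to +1.1 kcal/mol and so moves by 0.4 kcal/mol.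

Taking the counted pairs of the class together, 533 pairs of 315 reactions, the same change of level moves a barrier by 3.7 kcal/mol in the median and a pair's gap by 0.5 kcal/mol, sizes without sign; eight of ten gaps move by 1.0 kcal/mol or less; among the 344 pairs with a called gap at B3LYP-D3(BJ)/def2-SVP the order is the same at B3LYP-D3(BJ)/def2-TZVP for 296, the other way round for none and too close to call for 48; this pair is one of those counted.

If a further pair of this class is in question, the gap at B3LYP-D3(BJ)/def2-TZVP is estimated as the gap at B3LYP-D3(BJ)/def2-SVP, plus or minus 1.0 kcal/mol in eight cases of ten; a barrier by itself moves by 3.7 kcal/mol in the median, at least twice as far as a gap (0.5 kcal/mol); these numbers leave aside how near either level comes to the truth.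

This pair's gap moves by 0.4 kcal/mol, within the 1.0 kcal/mol that eight of ten keep; the order of the two is too close to call at B3LYP-D3(BJ)/def2-SVP and called at B3LYP-D3(BJ)/def2-TZVP, with the chloro member the lower.

How often such an estimate holds was counted on some computed cases of the class; for further cases it may hold less often.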